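Look at what is drawn, class: `O=C1CC[N+:1](=[CH2:9])[N-:6]1.OC[C:3]#[CH:8]>>O=C1CC[N:1]2[CH2:9][C:3](CO)=[CH:8][N:6]12`. On the left, N1 carries a positive charge and a double bond to the methylene carbon C9. Its ring neighbour N6 carries a negative charge and stands next to the ring carbonyl. In the alkyne, C3 bears the hydroxymethyl group and C8 is the terminal carbon. Which bonds must change? Two bonds form, C9-C3 and N6-C8. C9-N1 drops to a single bond, and C3-C8 goes from triple to double.

As drawn, from left to right, this step is a 1,3-dipolar cycloaddition of an azomethine imine to an alkyne.

How high should the barrier be? The forecaster reasoned that the charge on N6 would be shared with the carbonyl, which should temper the dipole. The forecaster reasoned that the hydroxymethyl group would activate the alkyne only weakly. It expected some cost from that group lying close to the forming C9-C3 bond. It expected the alkyne to pay for bending as well.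

And the energy of the whole step? The forecaster reasoned that turning a weak alkyne pi bond and a dipole pi bond into two sigma bonds would be strongly downhill. It expected the lost stabilization of the dipole and the new ring fusion to take some of this back.

So to the calculation, and first the setting, unless another is named: electronic energy, ωB97M-V/def2-TZVP//B3LYP-D3(BJ)/def2-SVP, the gas phase, with a barrier measured from the separated molecules. For this step it arrives at a barrier that comes to 9.2 kcal/mol above the separated molecules, in electronic energy at ωB97M-V/def2-TZVP//B3LYP-D3(BJ)/def2-SVP in the gas phase. The blind forecast of 18.0 kcal/mol for the barrier in electronic energy above the separated molecules at ωB97M-V/def2-TZVP//B3LYP-D3(BJ)/def2-SVP in the gas phase proved 8.8 kcal/mol too high.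

Is that the only number you can call the barrier? Start from that bare electronic energy and move along the kinds of energy. Next comes a barrier that comes to 10.5 kcal/mol above the separated molecules, in electronic energy with zero-point energy at ωB97M-V/def2-TZVP//B3LYP-D3(BJ)/def2-SVP in the gas phase. Enthalpy gives a barrier that comes to 9.9 kcal/mol above the separated molecules, in enthalpy at ωB97M-V/def2-TZVP//B3LYP-D3(BJ)/def2-SVP in the gas phase.

The free energy of activation is the difference in Gibbs free energy between the saddle point and the starting molecules, the quantity that governs the rate at a given temperature. Take it next and you have a barrier that comes to 23.2 kcal/mol above the separated molecules, in free energy (harmonic, 1 atm) at ωB97M-V/def2-TZVP//B3LYP-D3(BJ)/def2-SVP in the gas phase. Treat the low modes another way and you reach a barrier that comes to 23.4 kcal/mol above the separated molecules, in free energy (low modes after Grimme, 1 atm) at ωB97M-V/def2-TZVP//B3LYP-D3(BJ)/def2-SVP in the gas phase. What about the standard state? Switch it and you find a barrier that comes to 21.3 kcal/mol above the separated molecules, in free energy (harmonic, 1 M) at ωB97M-V/def2-TZVP//B3LYP-D3(BJ)/def2-SVP in the gas phase. Switch both and you find a barrier that comes to 21.5 kcal/mol above the separated molecules, in free energy (low modes after Grimme, 1 M) at ωB97M-V/def2-TZVP//B3LYP-D3(BJ)/def2-SVP in the gas phase.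

Now keep the geometries and vary the method. One set of structures, the saddle point and the minima on both sides as optimised at B3LYP-D3(BJ)/def2-SVP, gives a barrier in electronic energy above the separated molecules in the gas phase of 5.1 kcal/mol at B3LYP-D3(BJ)/def2-SVP, 11.2 kcal/mol at B3LYP/6-31G(d), 9.1 kcal/mol at B3LYP-D3(BJ)/def2-TZVP, 8.1 kcal/mol at M06-2X/6-311+G(d,p) and 9.2 kcal/mol at ωB97M-V/def2-TZVP. Set each against the geometry's own level. In electronic energy in the gas phase, the change from B3LYP-D3(BJ)/def2-SVP to B3LYP/6-31G(d)//B3LYP-D3(BJ)/def2-SVP raises the barrier, counted from the separated molecules, by 6.1 kcal/mol. Likewise, in electronic energy in the gas phase, the change from B3LYP-D3(BJ)/def2-SVP to B3LYP-D3(BJ)/def2-TZVP//B3LYP-D3(BJ)/def2-SVP raises the barrier, counted from the separated molecules, by 4.0 kcal/mol. And in electronic energy in the gas phase, the change from B3LYP-D3(BJ)/def2-SVP to M06-2X/6-311+G(d,p)//B3LYP-D3(BJ)/def2-SVP raises the barrier, counted from the separated molecules, by 3.0 kcal/mol.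

Last comes the medium. The barrier, counted from the separated molecules, rises by 5.1 kcal/mol on the way from the gas phase into a conductor-like polarizable continuum model of acetonitrile, at B3LYP-D3(BJ)/def2-SVP, in electronic energy, and the barrier, counted from the separated molecules, rises by 4.2 kcal/mol on the way from the gas phase into the SMD (solvation model based on density) continuum model of acetonitrile, at B3LYP-D3(BJ)/def2-SVP, in electronic energy. Then the barrier, counted from the separated molecules, rises by 2.7 kcal/mol on the way from the gas phase into a conductor-like polarizable continuum model of toluene, at B3LYP-D3(BJ)/def2-SVP, in electronic energy, and the barrier, counted from the separated molecules, rises by 1.9 kcal/mol on the way from the gas phase into the SMD (solvation model based on density) continuum model of toluene, at B3LYP-D3(BJ)/def2-SVP, in electronic energy.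

Where does the step lead? The path shows a reaction energy of -51.4 kcal/mol between the minima at the two ends of the path, in electronic energy at B3LYP-D3(BJ)/def2-SVP in the gas phase. The path also shows a reaction energy of -51.7 kcal/mol between the minima at the two ends of the path, in electronic energy at ωB97M-V/def2-TZVP//B3LYP-D3(BJ)/def2-SVP in the gas phase. The two sides show a reaction energy of -60.5 kcal/mol between the separate, relaxed molecules of the two sides, in electronic energy at ωB97M-V/def2-TZVP//B3LYP-D3(BJ)/def2-SVP in the gas phase. The blind forecast of -43.0 kcal/mol for the reaction energy in electronic energy between the separate, relaxed molecules of the two sides at ωB97M-V/def2-TZVP//B3LYP-D3(BJ)/def2-SVP in the gas phase proved 17.5 kcal/mol too high.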